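`C[Si](C)(C)C/[CH:7]=[CH:9]/[CH2:5][S@:2](C)=[O:6]`

Which groups sit on the reacting atoms as drawn? The alkene carbon C7 carries a trimethylsilylmethyl group, the sulfur S2 carries a methyl group and the oxygen O6, and the whole reaction reads `C[Si](C)(C)C/[CH:7]=[CH:9]/[CH2:5][S@:2](C)=[O:6]>>C[Si](C)(C)C[C@@H:7]([O:6][S:2]C)[CH:9]=[CH2:5]`.

The step drawn here, read from left to right, is a [2,3]-sigmatropic rearrangement of an allylic sulfoxide or selenoxide (the Mislow-Evans type).

What is the reactant? The open chain `C[S@:2](=[O:6])[CH2:5]/[CH:9]=[CH:7]/C[Si](C)(C)C` holds one alkene, C7-C9, drawn trans, and no ring. C7 bears one hydrogen and the trimethylsilylmethyl group. C9 bears one hydrogen and the methylene carbon C5. C5 bears two hydrogens and is bonded to S2. The sulfur has three substituents, namely C5, a methyl carbon and O6, and it is a stereocentre as drawn.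

Which bonds change? One bond forms, C7-O6, and it joins the oxygen to the alkene carbon that bears the trimethylsilylmethyl group. One bond breaks, C5-S2, and it parts the sulfur from the methylene end of the allyl chain. C7-C9 drops to a single bond, and C9-C5 rises to a double bond. The sulfur and O6 stay bonded to each other, but S2-O6 drops from a double to a single bond. The methyl group on sulfur and the trimethylsilyl group keep all their bonds.

What is new in the product? The isomer `[CH2:5]=[CH:9][C@@H:7](C[Si](C)(C)C)[O:6][S:2]C` is a sulfenate ester. C7 now bears O6 and a vinyl group made of C9 and C5, beside its hydrogen and the trimethylsilylmethyl group, and it is the stereocentre as drawn. The sulfur now holds only O6 and its methyl group.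

Electronic energies in the gas phase, barriers from the reactant at its lowest located minimum; both levels on geometries from B3LYP-D3(BJ)/def2-SVP. This step's barrier reads 13.5 kcal/mol at B3LYP-D3(BJ)/def2-SVP and 20.3 kcal/mol at B3LYP-D3(BJ)/def2-TZVP, a move by +6.8 kcal/mol. The class's own record, 99 steps computed alike: a median move of +5.9 kcal/mol, eight of ten from +2.4 kcal/mol to +7.2 kcal/mol: this step lies inside that span. In eight of ten or more of these steps the class's median, added to the barrier at B3LYP-D3(BJ)/def2-SVP, gave the barrier at B3LYP-D3(BJ)/def2-TZVP to within 3.5 kcal/mol: on a next step of the class computed alike allow for that much. For this step too the sum came within the allowance: 19.4 kcal/mol, 0.9 kcal/mol from its barrier at B3LYP-D3(BJ)/def2-TZVP; without the median added the miss is 6.8 kcal/mol; this step is one of the 99 steps counted.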